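The forecaster thought of a migrating group on seeing the two structures. The drawing, with the reacting atoms numbered, is `[H]/N=[C:1](/[N:9]=[CH:3]/C(=C)O)[O:6]C>>C=C(O)[CH:3]([N:9]=[C:1]=N)[O:6]C`.

Start with the reactant. C1 is double-bonded to a nitrogen bearing hydrogen and single-bonded to N9 and to O6, the oxygen of the methoxy group. N9 is double-bonded to C3, and C3 carries a hydrogen and the enol carbon. In the product, O6 sits on C3, and C1 stands between two nitrogens, double-bonded to each. The C1-O6 bond breaks and the new C3-O6 bond forms. C3-N9 drops to a single bond, and C1-N9 rises to a double bond. The reacting atoms C1, N9, C3 and O6 form a ring of four atoms at the transition state.

The forecaster called this a shift of the methoxy group across the imine linkage. It pictured O6 held roughly evenly between the two carbons while the nitrogen system reorganised. The forecaster reasoned that C1 would be left as a carbodiimide unit steadied by the lone pair of its neighbouring nitrogen. The forecaster concluded that C1-O6 should stretch fairly easily as a result. The enol on C3 was thought to leave that carbon an unenthusiastic electrophile, and the forecaster expected the new bond to form reluctantly. From these two arguments the forecaster inferred that C3-O6 should stand a little longer than C1-O6 at the transition state. The forecaster judged that a partly ionic ring of four atoms should carry its price in the barrier, and it fixed on a figure from that. The forecaster reasoned that the step would trade a conjugated starting point for a carbodiimide and a saturated C3. It concluded that the two ends should lie close in energy, and it expected the transition state to sit near the middle of the path.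

Now for the climb itself. What follows is electronic energy at ωB97M-V/def2-TZVP on geometries from B3LYP-D3(BJ)/def2-SVP in the gas phase wherever nothing else is named, with each barrier counted from the minimum at the reactant end of the path. For this shift the calculation gives a barrier in electronic energy above the minimum at the reactant end of the path at ωB97M-V/def2-TZVP//B3LYP-D3(BJ)/def2-SVP in the gas phase that comes to 53.6 kcal/mol. The blind forecast of 38.0 kcal/mol for the barrier in electronic energy above the minimum at the reactant end of the path at ωB97M-V/def2-TZVP//B3LYP-D3(BJ)/def2-SVP in the gas phase came out 15.6 kcal/mol too low. The step also has a reaction energy in electronic energy between the minima at the two ends of the path at ωB97M-V/def2-TZVP//B3LYP-D3(BJ)/def2-SVP in the gas phase that comes to 6.3 kcal/mol. At this level the step runs further uphill than the forecast of two ends close in energy suggested. The saddle point on this route has a single imaginary frequency of 499i cm-1, and the path has a single stage.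

Next, the two bonds to oxygen. The bond that must break begins as C1-O6 measuring 1.35 Å at the reactant end of the path. The optimised saddle structure has C1-O6 measuring 1.69 Å at the transition state. The forecast of 1.90 Å for C1-O6 came out 0.21 Å too long. On the receiving side, the same structure shows C3-O6 measuring 1.86 Å. The forecast of 2.05 Å for C3-O6 came out 0.19 Å too long. The path ends with C3-O6 measuring 1.40 Å at the product end of the path. Across the saddle point, of the stretching of the two forming and breaking bonds in the imaginary mode, C3-O6 makes up 56%, and of the stretching of the two forming and breaking bonds in the imaginary mode, C1-O6 makes up 44%.

How the electrons are shared out comes next. Charges are IAO charges and bond orders are Wiberg bond orders in the IAO basis, at B3LYP-D3(BJ)/def2-SVP. The receiving carbon sets a charge of 0.07 e on C3 at the reactant end of the path beside a charge of 0.20 e on C3 at the transition state. The oxygen in transit has a charge of -0.34 e on O6 at the reactant end of the path and a charge of -0.37 e on O6 at the transition state. The carbon it leaves has a charge of 0.42 e on C1 at the reactant end of the path and a charge of 0.40 e on C1 at the transition state.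

N9 stands between the two carbons, and its two bonds have to trade places. The saddle structure has C3-N9 with a bond order of 1.27 and C1-N9 with a bond order of 1.40. The two bonds to oxygen appear there as C3-O6 with a bond order of 0.46 and C1-O6 with a bond order of 0.57. C3-O6 has covered 46% of the way to its product bond order, and C1-O6 has covered 46% of the way to its product bond order. On average the two forming and breaking bonds stand at 46% of their change in bond order. On the look of the saddle point, the blind forecast that the transition state would be central holds: the transition state is central.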